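`C[CH:6]=[N+:1]=[N-:3].C/[CH:4]=[N:7]/c1ccc(Cl)cc1`

The bonds to be made are C6-C4 and N3-N7, and the drawing states them in `C[CH:6]=[N+:1]=[N-:3].C/[CH:4]=[N:7]/c1ccc(Cl)cc1>>C[C@H:6]1[N:1]=[N:3][N:7](c2ccc(Cl)cc2)[C@@H:4]1C`. C6-N1 drops to a single bond, and C4-N7 drops to a single bond. As drawn, from left to right, this step is a 1,3-dipolar cycloaddition of a diazo compound to an imine.

Trust the drawing only for what it shows. In `C[CH:6]=[N+:1]=[N-:3]`, C6 carries a methyl group and one hydrogen, and it is doubly bonded to N1, which bears the positive formal charge; N3, at the end of the chain, bears the negative one. In `C/[CH:4]=[N:7]/c1ccc(Cl)cc1`, C4 carries a methyl group and one hydrogen, and it is doubly bonded to N7, which carries the chlorophenyl ring. Neither N3 and N7 nor C6 and C4 are joined in these two molecules. The diazo compound brings C6, N1 and N3, the imine brings C4 and N7, so a ring of five atoms closes in `C[C@@H]1[C@@H](C)N=NN1c1ccc(Cl)cc1`. The drawing says where the atoms end up and nothing on when, or at what price.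

For the numbers ahead, energies are given in electronic energy at B3LYP-D3(BJ)/def2-SVP in the gas phase, unless something else is named, and a barrier is counted from the complex of the two partners. Likewise, the bond orders are of Wiberg's kind, in the IAO basis and the charges are IAO charges.

How long are C6-C4 and N3-N7 at a point on the climb? 26% into the stretch of the path in which the bonds change, the electronic energy at B3LYP-D3(BJ)/def2-SVP in the gas phase stands at 16.8 kcal/mol above the complex of the two partners; C6-C4 is 2.16 Å long (bond order 0.32), N3-N7 is 2.42 Å long (0.15). Where, then, does the transition state lie? The transition state comes at 34% of the stretch of the path in which the bonds change. Is it early or late, going by the bond changes? Judged by how far the bond changes have come at the transition state, 34% on average (under 40% early, over 60% late), the transition state is early; the per cent of the stretch says where it lies on the way, which is another measure. How high does it stand? The calculation gives a 17.9 kcal/mol barrier in electronic energy above the complex of the two partners at B3LYP-D3(BJ)/def2-SVP in the gas phase. Beside it stands a 19.7 kcal/mol barrier in electronic energy above the complex of the two partners at ωB97M-V/def2-TZVP//B3LYP-D3(BJ)/def2-SVP in the gas phase.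

Which of the two new bonds has come further at that saddle point? C6-C4 is further along than N3-N7 at the transition state. Do C6-C4 and N3-N7 change together or one after the other? Along the path C6-C4 changes before N3-N7. At what point does each reach half of its change? C6-C4 reaches half of its change at 34% of the stretch of the path in which the bonds change, and N3-N7 reaches half of its change at 63% of that stretch.

C6 and C4 are one pair to watch, N3 and N7 the other. What is left of the gap within each pair at a point beyond the saddle? 75% into the stretch of the path in which the bonds change, the electronic energy at B3LYP-D3(BJ)/def2-SVP in the gas phase stands at 2.1 kcal/mol below the complex of the two partners; C6-C4 is 1.56 Å long (bond order 0.94), N3-N7 is 1.78 Å long (0.72). The point at 75% of that stretch is not the path's end: its energy stands 20.3 kcal/mol above the minimum at the product end of the path. The step comes out with a reaction energy in electronic energy between the minima at the two ends of the path at B3LYP-D3(BJ)/def2-SVP in the gas phase that comes to -22.4 kcal/mol.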